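How much does the barrier of this step depend on the level of theory?

Let us start with the drawing and leave the energies for later. `N#CC[N:8]=[N+:4]=[N-:7].COC(=O)C1=CC(=O)[CH:2]=[CH:5]C1=O>>COC(=O)C1=CC(=O)[C@@H:2]2[N:7]=[N:4][N:8](CC#N)[C@@H:5]2C1=O` On the left, N8 is the azide nitrogen that carries the cyanomethyl group, N4 is the middle nitrogen and N7 is the terminal one. In the partner molecule, C2 and C5 are the two ends of a ring double bond. Each of them bears one hydrogen and sits next to a ring carbonyl. That ring has six atoms, and its remaining double bond carries the methyl ester group, on the carbon joined to the carbonyl beside C5.

Now read across the arrow. N8-C5 and N7-C2 are the new bonds. C5-C2 drops to a single bond, and N8-N4 drops to a single bond. The step drawn here, read from left to right, is a 1,3-dipolar cycloaddition of an azide to an alkene. At the saddle point the reacting atoms N8, N4, N7, C2 and C5 form a ring of five atoms.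

That saddle point and the minima on both sides were optimised at B3LYP-D3(BJ)/def2-SVP, and every other level is a single point on those geometries. Your question therefore splits into three. How high is the barrier at each level? What reaction energy does each level give? And how far does each barrier lie from the value at the geometry's own level?

Energies are given in electronic energy at B3LYP-D3(BJ)/def2-SVP in the gas phase and a barrier is counted from the separated molecules, unless something else is named. Starting from the geometry's own level, the calculation arrives at a barrier of 6.2 kcal/mol in electronic energy above the separated molecules at B3LYP-D3(BJ)/def2-SVP in the gas phase. Now take the single points, one functional after another. The first of them yields a barrier of 16.8 kcal/mol in electronic energy above the separated molecules at B3LYP/6-31G(d)//B3LYP-D3(BJ)/def2-SVP in the gas phase. The second brings a barrier of 10.0 kcal/mol in electronic energy above the separated molecules at M06-2X/6-31G(d)//B3LYP-D3(BJ)/def2-SVP in the gas phase. The third has a barrier of 16.1 kcal/mol in electronic energy above the separated molecules at M06-2X/def2-TZVP//B3LYP-D3(BJ)/def2-SVP in the gas phase. The fourth gives a barrier of 5.7 kcal/mol in electronic energy above the separated molecules at PBE0-D3(BJ)/def2-SVP//B3LYP-D3(BJ)/def2-SVP in the gas phase.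

Next we turn to the product side of the step. The geometry's own level gives a reaction energy that comes to -22.5 kcal/mol in electronic energy between the separate, relaxed molecules of the two sides at B3LYP-D3(BJ)/def2-SVP in the gas phase. The first single point yields a reaction energy that comes to -12.7 kcal/mol in electronic energy between the separate, relaxed molecules of the two sides at B3LYP/6-31G(d)//B3LYP-D3(BJ)/def2-SVP in the gas phase. The second brings a reaction energy that comes to -28.2 kcal/mol in electronic energy between the separate, relaxed molecules of the two sides at M06-2X/6-31G(d)//B3LYP-D3(BJ)/def2-SVP in the gas phase. The third has a reaction energy that comes to -20.2 kcal/mol in electronic energy between the separate, relaxed molecules of the two sides at M06-2X/def2-TZVP//B3LYP-D3(BJ)/def2-SVP in the gas phase. The fourth gives a reaction energy that comes to -30.0 kcal/mol in electronic energy between the separate, relaxed molecules of the two sides at PBE0-D3(BJ)/def2-SVP//B3LYP-D3(BJ)/def2-SVP in the gas phase.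

That leaves the third question, and we keep the barriers in the order used above. For the first single point, with B3LYP-D3(BJ)/def2-SVP as the reference, B3LYP/6-31G(d)//B3LYP-D3(BJ)/def2-SVP gives a barrier, counted from the separated molecules, that is 10.6 kcal/mol higher, in electronic energy in the gas phase. For the second, with B3LYP-D3(BJ)/def2-SVP as the reference, M06-2X/6-31G(d)//B3LYP-D3(BJ)/def2-SVP gives a barrier, counted from the separated molecules, that is 3.8 kcal/mol higher, in electronic energy in the gas phase. For the third, with B3LYP-D3(BJ)/def2-SVP as the reference, M06-2X/def2-TZVP//B3LYP-D3(BJ)/def2-SVP gives a barrier, counted from the separated molecules, that is 9.9 kcal/mol higher, in electronic energy in the gas phase. And for the fourth, with B3LYP-D3(BJ)/def2-SVP as the reference, PBE0-D3(BJ)/def2-SVP//B3LYP-D3(BJ)/def2-SVP moves the barrier, counted from the separated molecules, by no more than 0.5 kcal/mol, in electronic energy in the gas phase: the two values count as about the same.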